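The reaction as drawn is `CC(C)C=[C:8]=[O:9].O=[C:7]=[CH:3]C(F)(F)F>>CC(C)/C=[C:8]1\[O:9][C:7](=O)[C@H:3]1C(F)(F)F`. In `CC(C)C=[C:8]=[O:9]` the central ketene carbon C8 is bonded to O9, and an isopropyl group stands on the carbon next to C8. In `O=[C:7]=[CH:3]C(F)(F)F` the central ketene carbon is C7, and a trifluoromethyl group stands directly on C3, the carbon at the other end of that double bond. C3-C8 forms and C7-O9 forms. C3-C7 drops to a single bond, and C8-O9 drops to a single bond. The product holds a four-membered lactone ring, and an exocyclic double bond carries the isopropyl-bearing carbon. The step drawn here, read from left to right, is a [2+2] cycloaddition of two ketenes to a 4-alkylidene beta-lactone (the diketene type).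

From these structures alone, what might the step cost? The forecaster reasoned that the trifluoromethyl group would make C7 highly electrophilic, so that O9 could close onto it readily. It reasoned that the attack of C3 on C8 would be the costly part. The forecaster assumed low intrinsic barriers between ketenes, and it expected the polarisation of the trifluoromethyl partner to help. On the overall energy, the forecaster argued that trading two pi bonds for two sigma bonds should pay despite the four-membered ring, since cumulated pi bonds would be weak. It expected the step to run clearly downhill.

One saddle point can be quoted as several barriers, and this discussion keeps them apart. The level is ωB97M-V/def2-TZVP//B3LYP-D3(BJ)/def2-SVP in the gas phase and the energies are given in electronic energy, unless something else is named; a barrier is counted from the separated molecules. The calculation finds a barrier in electronic energy above the separated molecules at ωB97M-V/def2-TZVP//B3LYP-D3(BJ)/def2-SVP in the gas phase that comes to 26.0 kcal/mol. The blind forecast of 15.0 kcal/mol for the barrier in electronic energy above the separated molecules at ωB97M-V/def2-TZVP//B3LYP-D3(BJ)/def2-SVP in the gas phase lies 11.0 kcal/mol under the calculated value. For the whole step, the two sides are separated by a reaction energy in electronic energy between the separate, relaxed molecules of the two sides at ωB97M-V/def2-TZVP//B3LYP-D3(BJ)/def2-SVP in the gas phase that comes to -29.0 kcal/mol. The blind forecast of -20.0 kcal/mol for the reaction energy in electronic energy between the separate, relaxed molecules of the two sides at ωB97M-V/def2-TZVP//B3LYP-D3(BJ)/def2-SVP in the gas phase lies 9.0 kcal/mol over the calculated value.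

The barrier quoted so far is a bare electronic energy, and the same saddle point can be expressed in other kinds of energy. Zero-point energy comes first, with a barrier in electronic energy with zero-point energy above the separated molecules at ωB97M-V/def2-TZVP//B3LYP-D3(BJ)/def2-SVP in the gas phase that comes to 26.9 kcal/mol. Enthalpy comes next, with a barrier in enthalpy above the separated molecules at ωB97M-V/def2-TZVP//B3LYP-D3(BJ)/def2-SVP in the gas phase that comes to 26.6 kcal/mol. The harmonic treatment yields a barrier in free energy (harmonic, 1 atm) above the separated molecules at ωB97M-V/def2-TZVP//B3LYP-D3(BJ)/def2-SVP in the gas phase that comes to 38.8 kcal/mol. The free energy of activation is the difference between the saddle point and the starting molecules on that scale, at a stated temperature and standard state, and it is the quantity that enters a rate expression. With the other standard state, the same treatment yields a barrier in free energy (harmonic, 1 M) above the separated molecules at ωB97M-V/def2-TZVP//B3LYP-D3(BJ)/def2-SVP in the gas phase that comes to 36.9 kcal/mol. The Grimme treatment of the low modes yields a barrier in free energy (low modes after Grimme, 1 atm) above the separated molecules at ωB97M-V/def2-TZVP//B3LYP-D3(BJ)/def2-SVP in the gas phase that comes to 40.1 kcal/mol, and its counterpart for the other standard state is a barrier in free energy (low modes after Grimme, 1 M) above the separated molecules at ωB97M-V/def2-TZVP//B3LYP-D3(BJ)/def2-SVP in the gas phase that comes to 38.2 kcal/mol. On the geometry's own level, going from electronic energy to free energy (harmonic, 1 atm) at B3LYP-D3(BJ)/def2-SVP in the gas phase raises the barrier, counted from the separated molecules, by 12.9 kcal/mol.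

A second question leaves the structures untouched and varies only the method applied to them. With the saddle point and the minima on both sides kept as optimised at B3LYP-D3(BJ)/def2-SVP, the barrier in electronic energy above the separated molecules in the gas phase comes to 24.2 kcal/mol at B3LYP-D3(BJ)/def2-SVP, 21.9 kcal/mol at B3LYP-D3(BJ)/6-31G(d), 27.8 kcal/mol at M06-2X/def2-TZVP, 21.7 kcal/mol at PBE0-D3(BJ)/def2-SVP and 26.0 kcal/mol at ωB97M-V/def2-TZVP. Three shifts against the geometry's own level can be stated. Going from B3LYP-D3(BJ)/def2-SVP to B3LYP-D3(BJ)/6-31G(d)//B3LYP-D3(BJ)/def2-SVP, in electronic energy in the gas phase, lowers the barrier, counted from the separated molecules, by 2.3 kcal/mol. Going from B3LYP-D3(BJ)/def2-SVP to M06-2X/def2-TZVP//B3LYP-D3(BJ)/def2-SVP, in electronic energy in the gas phase, raises the barrier, counted from the separated molecules, by 3.6 kcal/mol. Going from B3LYP-D3(BJ)/def2-SVP to PBE0-D3(BJ)/def2-SVP//B3LYP-D3(BJ)/def2-SVP, in electronic energy in the gas phase, lowers the barrier, counted from the separated molecules, by 2.5 kcal/mol.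

Continuum solvent comes last. Going from the gas phase to a conductor-like polarizable continuum model of acetonitrile at B3LYP-D3(BJ)/def2-SVP, in electronic energy, lowers the barrier, counted from the separated molecules, by 1.9 kcal/mol. Going from the gas phase to the SMD (solvation model based on density) continuum model of acetonitrile at B3LYP-D3(BJ)/def2-SVP, in electronic energy, lowers the barrier, counted from the separated molecules, by 2.1 kcal/mol. Going from the gas phase to the SMD (solvation model based on density) continuum model of toluene at B3LYP-D3(BJ)/def2-SVP, in electronic energy, moves the barrier, counted from the separated molecules, by 0.5 kcal/mol, which counts as about the same.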